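`C[Si](C)(C)[C@H:1]1[C:9](=O)[CH:8]=[C:4]1Br>>C[Si](C)(C)/[CH:1]=[C:4](\Br)[CH:8]=[C:9]=O`

`COC[C:4]1=[CH:8][C:9](=O)[C@@H:1]1[Si](C)(C)C>>COC/[C:4]([CH:8]=[C:9]=O)=[CH:1]\[Si](C)(C)C`

Taken from left to right as drawn, the one reaction is an electrocyclic ring opening of a cyclobutenone to a vinylketene and so is the other.

The single change between the two structures is the group on C4: a bromine atom in the bromo member, a methoxymethyl group in the methoxymethyl member. On the left-hand side of each reaction stands a cyclobutenone, a four-membered ring of carbon atoms that holds one ketone carbon and one ring double bond. In that ring, C9 is the ketone carbon, C8 and C4 share the double bond, and C1 closes the ring between C4 and C9. On the right-hand side stands a vinylketene, an open chain with no ring. The same bonds change in both members. C9-C1 breaks. C4-C1 rises to a double bond, C8-C4 drops to a single bond, and C9-C8 rises to a double bond, so that C9 carries double bonds to C8 and to its oxygen. In the bromo member, the bromine atom is bonded directly to C4 on both sides; in the methoxymethyl member, the methylene carbon of the group is bonded to C4 on both sides, with the methoxy oxygen one atom out from there. C4 is thus itself an atom whose bonds change, and it stands next to C1, one end of the bond that breaks.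

At neither level is a structure relaxed again: reactants and products stand as optimised at B3LYP-D3(BJ)/def2-SVP; which member has the lower, that is the more negative, reaction energy is said only for differences above 1.0 kcal/mol; a reaction energy is, for both members, the difference between the reactant and the product, each at its lowest located minimum, left-hand side subtracted from right-hand side; the reaction energies compared are electronic ones, for the gas phase.

Taken at M06-2X/def2-TZVP, the reaction energy is -3.5 kcal/mol in the bromo member's case and -4.9 kcal/mol in the methoxymethyl member's: the methoxymethyl member is lower in reaction energy by 1.4 kcal/mol.

At ωB97M-V/def2-TZVP, -1.6 kcal/mol is computed as the reaction energy of the bromo member, -2.2 kcal/mol as that of the methoxymethyl member, 0.6 kcal/mol from each other: no lower member is named.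

The methoxymethyl member's reaction energy less the bromo member's equals the energy of an exchange on paper, in which the methoxymethyl member's reaction runs forwards and the bromo member's backwards.

As the level changes, the bromo member's reaction energy shifts by +1.9 kcal/mol, the methoxymethyl member's by +2.7 kcal/mol; the difference was -1.4 kcal/mol and becomes -0.6 kcal/mol: a change of 0.8 kcal/mol.

Within the class (350 counted pairs from 307 reactions), the median shift of a reaction energy is 2.4 kcal/mol in size, the median change of a difference 0.3 kcal/mol; eight in ten differences change by 0.6 kcal/mol or less; 247 pairs can be ranked at M06-2X/def2-TZVP, and at ωB97M-V/def2-TZVP the ranking is unchanged in 229, reversed in none and lost, as too close, in 18; this pair was itself counted.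

On a further pair from this class, take the difference as it stands at M06-2X/def2-TZVP and use that value at ωB97M-V/def2-TZVP: eight pairs out of ten stay within 0.6 kcal/mol; in 229 of the 247 ranked pairs the lower member stays the same; for a single reaction energy the median shift is 2.4 kcal/mol, two times the difference's 0.3 kcal/mol or more; the counts compare one setting with the other and give no verdict on either level.

Carried over unchanged, this pair's difference would be off by 0.8 kcal/mol, outside the 0.6 kcal/mol allowed; the methoxymethyl member lies lower at M06-2X/def2-TZVP, while at ωB97M-V/def2-TZVP no lower member can be named.

How often such an estimate holds was counted on some computed cases of the class; for further cases it may hold less often.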